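When an unsymmetrical diene meets an unsymmetrical alkene, four six-membered transition states are open to the pair; how far apart do their barriers lie?

The case is the diene `FC(F)(F)[C:3]([CH:8]=[CH2:1])=[CH2:7]`, which carries a trifluoromethyl group on C3, and the lactone `O=C1OC[CH:2]=[CH:6]1`, a ring of five atoms in which C6 is bonded to the carbonyl carbon and C2 to the ring methylene group. The diene has two methylene ends, C1 and C7; C7 is attached to the substituted carbon C3, and C1 to the unsubstituted C8. The fork lies in how these ends are paired with C2 and C6. In the two para paths the new bonds are C1-C6 and C7-C2, as in `FC(F)(F)[C:3]([CH:8]=[CH2:1])=[CH2:7].O=C1OC[CH:2]=[CH:6]1>>O=C1OC[C@@H:2]2[CH2:7][C:3](C(F)(F)F)=[CH:8][CH2:1][C@H:6]12`. In the two meta paths the new bonds are C1-C2 and C7-C6, which gives `O=C1OC[C@@H:2]2[CH2:1][CH:8]=[C:3](C(F)(F)F)[CH2:7][C@H:6]12` or, as drawn for the exo approach, `O=C1OC[C@H:2]2[CH2:1][CH:8]=[C:3](C(F)(F)F)[CH2:7][C@@H:6]12`. These are mirror images, and each meta path gives both. In every path C8-C3 rises to a double bond, while C1-C8, C3-C7 and the alkene bond of the lactone each become single bonds. Each pairing is available as an endo and as an exo arrangement, and the reacting atoms form a ring of six atoms in each. Three questions are open. How evenly do the two new bonds close in each arrangement? Where on the path does each saddle point lie? How high is each barrier from the common zero?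

The geometries come before the energies. For the endo para arrangement, C7-C2 at the transition state of the endo para path, 2.19 Å, is shorter than C1-C6, 2.34 Å. Its exo counterpart keeps the same pairing of atoms, and there C7-C2 at the transition state of the exo para path, 2.17 Å, is shorter than C1-C6, 2.36 Å. Turning to the other regiochemistry, C1-C2 at the transition state of the endo meta path, 2.20 Å, is shorter than C7-C6, 2.30 Å. In the fourth arrangement, C1-C2 at the transition state of the exo meta path, 2.24 Å, is shorter than C7-C6, 2.28 Å.

Lengths alone do not say how far a bond has come, and a convention is needed for that: charges are IAO charges and bond orders are Wiberg bond orders in the IAO basis, at B3LYP-D3(BJ)/def2-SVP. On that footing, at the transition state of the exo meta path, C1-C2 and C7-C6 are about equally far along. As to the position of the saddle points, the transition state is early in all four paths. The charges on the lactone carbons can be set side by side across the regiochemistries. The endo para saddle point has a charge of -0.21 e on C6 at the transition state of the endo para path and a charge of -0.13 e on C2. The endo meta saddle point has a charge of -0.21 e on C6 at the transition state of the endo meta path and a charge of -0.13 e on C2.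

Now the energies, for which one convention applies throughout: barriers are counted from the separated molecules; unless something else is named they are given in electronic energy, in the gas phase, at ωB97M-V/def2-TZVP//B3LYP-D3(BJ)/def2-SVP. The four paths can be set out at once: in rising order of the barrier in electronic energy above the separated molecules at ωB97M-V/def2-TZVP//B3LYP-D3(BJ)/def2-SVP in the gas phase: the endo para path, 18.8 kcal/mol, and the exo meta path, 19.1 kcal/mol, and the exo para path, 19.1 kcal/mol, and the endo meta path, 19.6 kcal/mol, about the same. The computed barriers span a range of 0.8 kcal/mol between the lowest and the highest value of the barrier in electronic energy above the separated molecules at ωB97M-V/def2-TZVP//B3LYP-D3(BJ)/def2-SVP in the gas phase in the series. What of the products? The two para paths lead to the same product as drawn, and the meta products differ from it in the position of the trifluoromethyl group on the new ring. Here the ordering is as follows: in rising order of the reaction energy in electronic energy between the separate, relaxed molecules of the two sides at ωB97M-V/def2-TZVP//B3LYP-D3(BJ)/def2-SVP in the gas phase: the endo para path, -47.0 kcal/mol, and the exo para path, -47.0 kcal/mol, and the endo meta path, -46.5 kcal/mol, and the exo meta path, -46.5 kcal/mol, about the same.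

The geometry's own level offers a second view of the same four saddle points. There the endo para arrangement has a barrier on the endo para path of 11.2 kcal/mol in electronic energy above the separated molecules at B3LYP-D3(BJ)/def2-SVP in the gas phase. The exo para arrangement has a barrier on the exo para path of 12.3 kcal/mol in electronic energy above the separated molecules at B3LYP-D3(BJ)/def2-SVP in the gas phase. For the endo meta arrangement the value is a barrier on the endo meta path of 12.4 kcal/mol in electronic energy above the separated molecules at B3LYP-D3(BJ)/def2-SVP in the gas phase, and for the exo meta arrangement it is a barrier on the exo meta path of 12.5 kcal/mol in electronic energy above the separated molecules at B3LYP-D3(BJ)/def2-SVP in the gas phase.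

What remains is the pairwise comparison. Across the regiochemistry within the endo mode, the barrier in electronic energy above the separated molecules at ωB97M-V/def2-TZVP//B3LYP-D3(BJ)/def2-SVP in the gas phase of the endo meta path and that of the endo para path lie 0.8 kcal/mol apart, which counts as about the same. Within the para pairing, the barrier in electronic energy above the separated molecules at ωB97M-V/def2-TZVP//B3LYP-D3(BJ)/def2-SVP in the gas phase of the endo para path and that of the exo para path lie 0.3 kcal/mol apart, which counts as about the same. On the question of a verdict, the endo para path and the exo para path lie too close to name a winner.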